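In `C1C[C:2](=[O+:8][O-:9])C1.N#CCC1([SH:7])CC1>>N#CCC1([S:7][C:2]2([O:8][OH:9])CCC2)CC1`, C2 is a member of a four-membered carbon ring, and its two ring neighbours are methylene carbons. O8 stands on C2 by a double bond and carries a formal positive charge; O9, bonded to O8 alone, carries a formal negative charge. S7 stands on a carbon of a three-membered ring, and that same ring carbon also bears a methylene group with a cyano group at its end. H7 is the hydrogen of the thiol group.

As drawn, from left to right, this step is an addition of the S-H bond of a single thiol molecule across a carbonyl oxide, computed in the gas phase.

Which bonds are new on the product side? C2-S7 forms, and it joins the two molecules. O9-H7 forms at the terminal oxygen.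

Which bonds are gone? S7-H7 breaks, and H7 passes from S7 to O9. C2-O8 drops to a single bond.

What stands at the end? The product `N#CCC1([S:7][C:2]2([O:8][OH:9])CCC2)CC1` is one neutral molecule, with S7 bridging the two rings and with C2 bearing a hydroperoxy group through O8. Neither O8 nor O9 carries a formal charge.

Reaction energies are differences between the separate, relaxed molecules of the two sides; one set of geometries, optimised at B3LYP-D3(BJ)/def2-SVP, serves both levels; the energies are electronic, in the gas phase. The reaction energy of this step is -50.1 kcal/mol at M06-2X/def2-TZVP, -48.8 kcal/mol at ωB97M-V/def2-TZVP: a shift of +1.3 kcal/mol. In this class, with 92 steps counted, the same change of level shifts the reaction energy by +0.9 kcal/mol in the median, by +0.7 kcal/mol to +1.2 kcal/mol in eight of ten; this step is among those counted and lies over that span. With a further step of this class in hand, add 0.9 kcal/mol to its reaction energy at M06-2X/def2-TZVP to estimate the one at ωB97M-V/def2-TZVP, with a margin of 0.3 kcal/mol, as far as that span reaches from the median; it is the shift's spread that the margin measures: how near either level comes to the true value is another matter. Worked on this step, -50.1 kcal/mol plus 0.9 kcal/mol makes -49.2 kcal/mol, against -48.8 kcal/mol at ωB97M-V/def2-TZVP; the difference, 0.4 kcal/mol, is outside the margin; if the 0.9 kcal/mol is left out, the gap comes to 1.3 kcal/mol.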